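`CO[C@:2]12[CH:7]=[CH:3][C@H:9]([O:10][C:1]1=O)[C:5](c1cccs1)=[CH:11]2>>CO[c:2]1[cH:7][cH:3][cH:9][c:5](-c2cccs2)[cH:11]1.O=[C:1]=[O:10]`

`O=[C:1]1[O:10][C@@H:9]2[CH:3]=[CH:7][C@@:2]1(Cl)[CH:11]=[C:5]2c1cccs1>>O=[C:1]=[O:10].Cl[c:2]1[cH:7][cH:3][cH:9][c:5](-c2cccs2)[cH:11]1`

Read from left to right, both reactions drawn here are of one class: each is a retro-Diels-Alder loss of carbon dioxide from the bicyclic adduct of a 2-pyrone and an alkyne.

In the methoxy member and the chloro member alike, the reactant has one skeleton: a six-membered carbocycle spanned by a lactone bridge. The bridgeheads are C2 and C9, and three bridges join them. Two of these are the carbon-carbon double bonds C7-C3 and C11-C5; the third is the ester link through C1 and O10, in which C1 carries the carbonyl oxygen. A thienyl group, attached through the ring carbon next to sulfur, stands on C5, and C9 carries a hydrogen. Two bonds break, C2-C1 and C9-O10, and no bond forms between atoms that were apart. C1 and O10 leave with the carbonyl oxygen as carbon dioxide, and O10-C1 rises to a double bond. The atoms C2, C7, C3, C9, C5 and C11 stay joined in their ring, which is the benzene ring of the other product.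

The one group that differs stands on C2: a methoxy group, bound through its oxygen, in the methoxy member, and a chlorine atom in the chloro member. C2 is an end of the breaking bond C2-C1, which places the varied group directly on a reacting atom. In each benzene product, that group on C2 and the thienyl group on C5 have C11 between them.

One set of geometries, from B3LYP-D3(BJ)/def2-SVP, serves both levels; either member's barrier starts from the reactant at its lowest located minimum; which barrier is the lower is said only for gaps over 1.0 kcal/mol; the kind of energy and the medium stay the same throughout: electronic energy, in the gas phase.

The barriers at B3LYP/def2-SVP are 14.0 kcal/mol for the methoxy member and 15.5 kcal/mol for the chloro member: the two lie 1.5 kcal/mol apart, and the methoxy member has the lower barrier.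

At B3LYP-D3(BJ)/def2-SVP, the methoxy member has a barrier of 13.8 kcal/mol and the chloro member one of 15.3 kcal/mol; the gap is 1.5 kcal/mol, and the lower barrier is the methoxy member's.

Set against B3LYP/def2-SVP, B3LYP-D3(BJ)/def2-SVP moves the methoxy member's barrier by -0.2 kcal/mol and the chloro member's by -0.2 kcal/mol; the gap, the chloro member's barrier less the methoxy member's, stays at +1.5 kcal/mol: unchanged to the tenth.

Among 329 counted pairs that 247 reactions of the class form, 0.3 kcal/mol is the median size of a barrier's move and 0.1 kcal/mol that of a gap's; eight of ten gaps move by 0.3 kcal/mol or less; taken over the 126 pairs whose gap is called at B3LYP/def2-SVP: the same order at B3LYP-D3(BJ)/def2-SVP in 116, the other order in none, too close to call in 10; the class's count takes in this pair too.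

For a further pair of this class, carry the gap over from B3LYP/def2-SVP to B3LYP-D3(BJ)/def2-SVP unchanged and allow 0.3 kcal/mol, which covers eight cases of ten; a barrier by itself moves by 0.3 kcal/mol in the median, at least twice as far as a gap (0.1 kcal/mol); what is counted is what the change of level does to a pair's gap, not the error of either level.

The gap of this pair moves by 0.0 kcal/mol, which lies within the 0.3 kcal/mol that covers eight cases of ten; and the order stands: the lower barrier is the methoxy member's at B3LYP/def2-SVP and at B3LYP-D3(BJ)/def2-SVP.

How often such an estimate holds was counted on some computed cases of the class; for further cases it may hold less often.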